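`[BH3-:4][NH3+:9].C[C@H](Cl)[CH:1]=[O:3]>>[BH2:4][NH2:9].C[C@H](Cl)[CH2:1][OH:3]`

`[BH3-:4][NH3+:9].C[C@H](c1ccc(Br)cc1)[CH:1]=[O:3]>>[BH2:4][NH2:9].C[C@H](c1ccc(Br)cc1)[CH2:1][OH:3]`

The two reactions shown share their class: either one, taken from left to right as drawn, is a transfer of two hydrogens from an amine borane to a carbonyl group.

Same in both reactions: the left-hand side is the amine borane, B4 bonded to N9, with H4 on B4 and H9 on N9, plus an aldehyde whose carbonyl is C1 double-bonded to O3. Formal charges on the left: minus on B4, plus on N9. The right-hand side is again two molecules: the neutral boron-nitrogen compound, B4 bonded to N9 with two hydrogens on each, and a primary alcohol, where C1 now bears the former H4 and O3 bears the former H9. New on the right: H9-O3 forms and H4-C1 forms. Gone from the left: H9-N9 breaks and B4-H4 breaks. C1-O3 drops to a single bond. The one changed group is a chlorine atom in the chloro member and a 4-bromophenyl ring in the 4-bromophenyl member. On each side, in the aldehyde and in the alcohol, it sits on the carbon bonded to C1. That carbon is itself no atom whose bonds change, which puts the group one atom away from C1. In the 4-bromophenyl member a ring carbon makes the attachment, and the bromine stands para to it.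

Both reaction energies are defined alike: the difference between the separate, relaxed molecules of the two sides, with the left-hand side subtracted; reaction energies are ranked with their signs, the more negative being the lower, and not ranked at 1.0 kcal/mol or less apart; only the kind of energy changes; level and medium stay B3LYP-D3(BJ)/def2-SVP and the gas phase; the same structures, optimised at B3LYP-D3(BJ)/def2-SVP, are used for both kinds of energy, and the harmonic frequencies come from that level; a molecule's zero-point-corrected energy takes in, beside the electronic energy, the energy that its harmonic vibrations keep at absolute zero.

In electronic energy the chloro member shows a reaction energy of -25.9 kcal/mol, the 4-bromophenyl member one of -22.6 kcal/mol; the difference comes to 3.3 kcal/mol, and the lower value belongs to the chloro member.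

For the reaction energy in the zero-point-corrected energy the calculation returns -24.1 kcal/mol for the chloro member and -20.8 kcal/mol for the 4-bromophenyl member; the difference comes to 3.3 kcal/mol, and the lower value belongs to the chloro member.

The 4-bromophenyl member's reaction energy less the chloro member's equals the energy of an exchange on paper, in which the 4-bromophenyl member's reaction runs forwards and the chloro member's backwards.

On going from electronic energy to the zero-point-corrected energy the reaction energy of the chloro member shifts by +1.8 kcal/mol, the one of the 4-bromophenyl member by +1.8 kcal/mol; the difference is +3.3 kcal/mol both times: unchanged to the tenth.

In this class, where 271 pairs of 249 reactions are counted, signs aside, the median is 1.5 kcal/mol for a reaction energy's shift and 0.2 kcal/mol for a difference's change, and 0.4 kcal/mol bounds the change in eight pairs out of ten; of 198 pairs with a lower member in electronic energy, that member is still the lower in the zero-point-corrected energy in 186, the other one in none, and the call is too close in 12; this pair was itself counted.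

In the case of one more pair from this class, take the difference in the zero-point-corrected energy to be its value in electronic energy: within 0.4 kcal/mol of that value eight times out of ten; of the 198 ranked pairs the ranking survives in 186; for a single reaction energy the median shift is 1.5 kcal/mol, two times the difference's 0.2 kcal/mol or more; the 0.4 kcal/mol reflects how the differences scatter, not how accurate the harmonic treatment is.

The rule holds exactly here: the difference is the same to the tenth at both settings; the ranking is the same both times: the chloro member lies lower in electronic energy and in the zero-point-corrected energy.

How often such an estimate holds was counted on some computed cases of the class; for further cases it may hold less often.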